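Take nothing on trust and begin at the reactant end of the path, where every bond stands as drawn: `O=[N+]([O-])c1cc[c:9]([O:8]/[CH:4]=[N:2]/c2ccccc2)cc1>>O=[N+]([O-])c1cc[c:9]([N:2](c2ccccc2)[CH:4]=[O:8])cc1`. As drawn, from left to right, this step is a Chapman rearrangement.

Read the left side atom by atom. The ring that carries the nitro group holds C9, the carbon para to that group. C9 is bonded to O8, O8 to C4, and C4 carries one hydrogen and a double bond to N2. N2 bears an unsubstituted phenyl ring, and on this side it has no bond to C9. The nitro group carries the only formal charges, plus on its nitrogen and minus on one oxygen, and it carries them on both sides of the arrow.

Now the right side. C9 is bonded to N2, so N2 carries both aryl rings as well as C4. O8 is bonded to C4 alone, as the oxygen of a formyl group. No atom has been gained or lost: the two sides are isomers, and C9 has traded O8 for N2.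

Two drawn bonds are at stake. C9-N2 forms and C9-O8 breaks. In the same step O8-C4 rises to a double bond and C4-N2 drops to a single bond. The drawing gives the two ends and nothing about the path between them, so every claim on that path has to come from the calculation.

Energies are given in electronic energy at B3LYP-D3(BJ)/def2-SVP in the gas phase, unless something else is named, and a barrier is counted from the minimum at the reactant end of the path. The bond orders are of Wiberg's kind, in the IAO basis and the charges are IAO charges. Along the path the bonds change in one stage.

Where, then, does the transition state lie? The transition state comes at 43% of the stretch of the path in which the bonds change. Judged by how far the bond changes have come, the transition state is central.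

What do the two bonds at C9, C9-N2 and C9-O8, look like at that point? 43% into the stretch of the path in which the bonds change, the electronic energy at B3LYP-D3(BJ)/def2-SVP in the gas phase stands at 40.7 kcal/mol above the minimum at the reactant end of the path; C9-N2 is 1.79 Å long (bond order 0.54), C9-O8 is 1.67 Å long (0.61).

How high is the climb at each of the two levels? The climb comes out as a barrier of 40.7 kcal/mol in electronic energy above the minimum at the reactant end of the path at B3LYP-D3(BJ)/def2-SVP in the gas phase. Beside it stands a barrier of 40.4 kcal/mol in electronic energy above the minimum at the reactant end of the path at ωB97M-V/def2-TZVP//B3LYP-D3(BJ)/def2-SVP in the gas phase.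

Past the saddle point, what remains of C9-O8, and how does C9-N2 stand? 73% into the stretch of the path in which the bonds change, the electronic energy at B3LYP-D3(BJ)/def2-SVP in the gas phase stands at 14.9 kcal/mol above the minimum at the reactant end of the path; C9-N2 is 1.53 Å long (bond order 0.91), C9-O8 is 2.10 Å long (0.11).

At 73% of that stretch the path is not yet at its end: the energy there lies 32.9 kcal/mol above the minimum at the product end of the path. The calculation gives a reaction energy in electronic energy between the minima at the two ends of the path at B3LYP-D3(BJ)/def2-SVP in the gas phase that comes to -18.0 kcal/mol.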